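`CC[O:7][C@:4]1(CC2CC2)[N:3]=[N:8]1>>CC[O:7][C:4]CC1CC1.[N:3]#[N:8]`

`CC[O:7][C@@:4]1(CCOC)[N:3]=[N:8]1>>CC[O:7][C:4]CCOC.[N:3]#[N:8]`

Read from left to right, both reactions drawn here are of one class: each is a loss of dinitrogen from a diazirine to a carbene.

The single change between the two structures lies at the end of the side chain: where the cyclopropyl member carries a cyclopropyl ring, the methoxymethyl member carries a methoxymethyl group. Each molecule is built on a three-membered diazirine ring of C4, N3 and N8, with a double bond between the two nitrogen atoms. C4, the ring carbon, bears two substituents outside the ring: an ethoxy group, attached through O7, and a methylene carbon. The changed group stands on that methylene carbon, one atom away from C4, and it holds none of the atoms whose bonds break. The cyclopropyl ring is attached through one of its three ring carbons; the methoxymethyl group is attached through its own methylene carbon, and its oxygen atom bears a methyl group. In both reactions C4-N3 and C4-N8 break, and the ring opens. No new bond is drawn between atoms that were apart. N3 and N8 end up joined by the triple bond of dinitrogen, one of the two products. The other product is a carbene centred on C4, which stays bonded to O7 and to the methylene carbon.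

The numbers compared are electronic energies in the gas phase; which barrier is the lower is said only for gaps over 1.0 kcal/mol; for either member a barrier is the height above the reactant at its lowest located minimum; the geometries come from B3LYP-D3(BJ)/def2-SVP for both levels.

At B3LYP-D3(BJ)/def2-SVP the barrier is 28.1 kcal/mol for the cyclopropyl member and 28.7 kcal/mol for the methoxymethyl member; at 0.6 kcal/mol apart the two are too close to call.

At ωB97M-V/def2-TZVP one finds a barrier of 29.8 kcal/mol for the cyclopropyl member and of 31.8 kcal/mol for the methoxymethyl member: the two lie 2.0 kcal/mol apart, and the cyclopropyl member has the lower barrier.

The cyclopropyl member's barrier moves by +1.7 kcal/mol from B3LYP-D3(BJ)/def2-SVP to ωB97M-V/def2-TZVP, the methoxymethyl member's by +3.1 kcal/mol; with its sign, as the methoxymethyl member's barrier less the cyclopropyl member's, the gap reads +0.6 kcal/mol and then +2.0 kcal/mol: a move of 1.4 kcal/mol.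

Across 102 counted pairs of 78 reactions in this class, barriers move by 0.6 kcal/mol in the median, gaps by 0.6 kcal/mol, each taken without its sign; in eight of ten pairs the gap moves by 1.2 kcal/mol at most; 60 of the pairs have a gap that is called at B3LYP-D3(BJ)/def2-SVP: at ωB97M-V/def2-TZVP the order is kept in 58 of these, turned round in none and too close to call in 2; the count takes in this pair too.

With a further pair of the class in view, carry the gap over from B3LYP-D3(BJ)/def2-SVP to ωB97M-V/def2-TZVP unchanged and allow 1.2 kcal/mol, which covers eight cases of ten; a barrier by itself moves by 0.6 kcal/mol in the median, no further than a gap (0.6 kcal/mol); what is counted is what the change of level does to a pair's gap, not the error of either level.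

The gap of this pair moves by 1.4 kcal/mol, which lies beyond the 1.2 kcal/mol that covers eight cases of ten; at B3LYP-D3(BJ)/def2-SVP the two are too close to call; at ωB97M-V/def2-TZVP the cyclopropyl member has the lower barrier.

How often such an estimate holds was counted on some computed cases of the class; for further cases it may hold less often.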